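What has to happen to the bonds in `C[C:5](=[O:4])[C:2](c1cccnc1)=[C:10]=[O:8].CO[C:9]#[CH:3]>>CO[c:9]1[c:10](=[O:8])[c:2](-c2cccnc2)[c:5](C)[o:4][cH:3]1`?

As drawn, from left to right, this step is a [4+2] cycloaddition of an alpha-oxoketene with an alkyne to a 4H-pyran-4-one.

Two bonds have to be made, O4-C3 and C10-C9, and no atom leaves its partner anywhere in the drawing. Take the molecules one at a time. The alpha-oxoketene is built on a chain of three carbons: C5, C2 and C10. C5 is a ketone carbon, double-bonded to O4 and carrying a methyl group. C2, the middle carbon, carries a pyridine ring, attached through the ring carbon next but one to the nitrogen, and it is double-bonded to C10. C10 is double-bonded to O8, and that completes the ketene unit. The alkyne has C3 and C9 joined by its triple bond. C3 is the terminal carbon and bears a hydrogen; C9 carries a methoxy group.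

Now join them. O4 of the ketone bonds to C3, the hydrogen-bearing end of the alkyne, and the ketene carbon C10 bonds to C9, the methoxy-bearing end. The bonds between them then change as well: O4-C5 drops to a single bond, C5-C2 rises to a double bond, C2-C10 drops to a single bond, and C3-C9, triple in the alkyne, becomes a double bond. The product is a ring of six atoms, running O4, C3, C9, C10, C2, C5 and back to O4, with O8 as the carbonyl oxygen on C10.

Barriers are heights above the separated molecules; the structures are the gas-phase ones throughout, and a solvent model is laid on them in single-point calculations; the barriers told here are electronic energies, all at B3LYP-D3(BJ)/def2-SVP. From the gas phase to a conductor-like polarizable continuum model of toluene this step's barrier goes from 19.1 kcal/mol to 20.3 kcal/mol, and the shift is +1.2 kcal/mol. Across the 277 steps counted in this class, the median of the shifts is +1.4 kcal/mol, and +0.8 kcal/mol to +1.8 kcal/mol is the span of eight in ten; this step, itself counted, lies within that span. For a further step that belongs to this class, to get the barrier in the conductor-like model of toluene, add 1.4 kcal/mol to the one in the gas phase, the margin being 0.6 kcal/mol, the farthest that the span runs from its median; the margin is on the shift alone, not on how true the continuum model is. Worked through for this step, 19.1 kcal/mol plus 1.4 kcal/mol equals 20.5 kcal/mol, while the conductor-like model of toluene gives 20.3 kcal/mol, and that leaves 0.2 kcal/mol, inside the margin; had nothing been added, 1.2 kcal/mol would lie between the two.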